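Bonds first, in this step: `[RhH:1]<-1(<-[C-]#[O+])(<-[C-:2]#[O+])(<-[CH:5]([C@@]2(C)C(C=C(O2)C(O)=O)=O)=[CH2:3]1)<-[P](C)(c1ccccc1)C>>[Rh:1](<-[P](C)(C)c1ccccc1)([C@H:5]([CH3:3])[C@]1(C(C=C(C(O)=O)O1)=O)C)(<-[C-]#[O+])<-[C-:2]#[O+]`. By the drawing, C3-H1 forms, and Rh1-H1 and Rh1-C3 break. The step is an insertion of an alkene into a rhodium-hydrogen bond that gives the branched alkyl. In the starting complex Rh1 carries dimethylphenylphosphine and two carbon monoxide ligands. H1 sits on Rh1, and C3 is the terminal carbon of the alkene. Its inner carbon, C5, carries a ring carbon with a methyl group, and the ring holds an oxygen, a ketone and a carboxylic acid. The coordinates and energies were computed with OrbMol v2, which is a neural network potential.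

The blind forecast had the drawing, the kind of step and a note on the starting form, and no number. The forecaster pictured a saturated hydride whose alkene had to rotate until C3, C5, Rh1 and H1 shared one plane, paying in lost back-donation, and folded that cost into the barrier. Hydrogen migration on rhodium was usually easy, the forecaster reasoned, and the carbonyls kept the metal electron-poor enough to accept the hydride, though that last premise was mistaken, since in this step Rh1 gives up the hydride and C3 accepts it. The branched path, however, put Rh1 on C5 beside the quaternary ring carbon, which crowded the ring, its methyl and the phosphine together at the transition state, so the forecaster raised the usual figure, with only some help from H1 going to the open terminal C3. The product was judged an unsaturated alkyl that gained a strong carbon-hydrogen bond and a rhodium-carbon bond but lost the alkene hold and carried a strained secondary alkyl, with only some relief from a contact to the ring oxygen or ketone, which left the step slightly uphill. The saddle point was pictured as a tight, hydride-like arrangement with H1 bridging, Rh1-H1 only a little stretched and C3-H1 still long.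

Now the numbers, and I walk the path in order. At the start the alkene lies across the line from Rh1 to H1, so its turn is part of the climb. At the outset Rh1-H1 is 1.57 Å, at the top 1.62 Å. For Rh1-H1 in the transition structure the forecast came to 1.64 Å, 0.02 Å too long. I turn to the forming bond. C3-H1 is 1.60 Å at the top and 1.09 Å at the finish. The forecast of 1.72 Å for C3-H1 at the saddle point turned out 0.12 Å too long. I check the alkene carbons. At the top Rh1-C3 comes to 2.22 Å, and Rh1-C5 is 2.12 Å at the top. C5-C3 is 1.44 Å at the top, against 1.39 Å at the outset and 1.53 Å at the finish. I look at the core of the saddle. The angle Rh1-H1-C3 is 87° at the top, and the angle C5-Rh1-H1 is 77° at the top. I check the labelled carbonyl. Rh1-C2 is 1.93 Å at the outset and 1.90 Å at the top.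

OrbMol v2 approximates ωB97M-V/def2-TZVPD, and a small network taught at this level on like steps corrected the electronic energies. I turn to the energies. Numbers mean gas-phase electronic energy, measured from the starting minimum. I get a 15.7 kcal/mol barrier. A single initial conformer lies behind the barrier. The guess of 13.0 kcal/mol for the barrier turned out 2.7 kcal/mol too low. Forms with the ligands rearranged were not computed. Zero-point energy is not part of the electronic energies, while a hydrogen moves in this step. Counted from the start, the final form is 6.7 kcal/mol lower. I also read a return barrier of 22.4 kcal/mol. For end minus start the guess was 3.0 kcal/mol, 9.7 kcal/mol too high.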